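`CC(=O)[N-:1]/[N+:6](C)=[N:3]/C.FC[C:9]#[CH:4]>>CC(=O)[N:1]1[N:6](C)[N:3](C)[C:9](CF)=[CH:4]1`

`COC(=O)[N-:1]/[N+:6](C)=[N:3]/C.FC[C:9]#[CH:4]>>COC(=O)[N:1]1[N:6](C)[N:3](C)[C:9](CF)=[CH:4]1`

Taken from left to right as drawn, the one reaction is a 1,3-dipolar cycloaddition of an azimine to an alkyne and so is the other.

Same in both reactions: the alkyne partner, with the fluoromethyl group on C9 and the terminal hydrogen on C4, and the azimine chain of N1, N6 and N3, with one methyl on N6 and one on N3. Left-hand side, for the acetyl member and the methoxycarbonyl member alike: two separate molecules, the alkyne and the azimine, which has a formal minus on N1 and a formal plus on N6. Right-hand side: one molecule with a ring of five atoms, N1, N6, N3, C9 and C4, and no formal charges. Two bonds are new on the right: N3-C9 and N1-C4. No connection between two atoms is gone as drawn; N3-N6 drops to a single bond, and C9-C4, a triple bond on the left, is a double bond in the ring. The one changed group stands on N1: acetyl in the acetyl member, methoxycarbonyl in the methoxycarbonyl member. On each side its carbonyl carbon is bonded directly to N1, an atom whose bonds change. That carbonyl carbon carries a methyl in the acetyl member and a methoxy in the methoxycarbonyl member.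

The four numbers rest on the structures optimised at B3LYP-D3(BJ)/def2-SVP, on which the harmonic frequencies are computed at the same level; only the kind of energy changes; level and medium stay B3LYP-D3(BJ)/def2-SVP and the gas phase; both reaction energies are defined alike: the difference between the separate, relaxed molecules of the two sides, with the left-hand side subtracted; two reaction energies within 1.0 kcal/mol of each other are too close to call; otherwise the more negative one is named as the lower; free energy is meant at 298.15 K, with each molecule as an ideal gas at 1 atm; both reactions join two molecules into one; the entropy lost with the free motion of two molecules enters only the free energy, with a plus sign. In electronic energy the acetyl member shows a reaction energy of -68.8 kcal/mol, the methoxycarbonyl member one of -67.6 kcal/mol; the two differ by 1.2 kcal/mol, with the acetyl member the lower. The acetyl member has a reaction energy of -51.1 kcal/mol in free energy, the methoxycarbonyl member one of -49.9 kcal/mol; the two differ by 1.2 kcal/mol, with the acetyl member the lower. On paper, the methoxycarbonyl member's reaction forwards and the acetyl member's backwards add up to an exchange, whose energy is the methoxycarbonyl member's reaction energy less the acetyl member's. As the kind of energy changes, the acetyl member's reaction energy shifts by +17.7 kcal/mol, the methoxycarbonyl member's by +17.7 kcal/mol: the difference stays at +1.2 kcal/mol, the same to the tenth. For this class the count runs over 570 pairs, which draw on 377 reactions: one reaction energy shifts by 17.1 kcal/mol and a pair's difference by 0.7 kcal/mol (median sizes); in eight pairs out of ten the difference changes by 1.3 kcal/mol at most; for the 447 pairs that can be ranked in electronic energy, the ranking in free energy is the same in 418, reversed in 1 and too close to call in 28; this pair was itself counted. For one more pair from the class, carry the difference in electronic energy over unchanged; eight times out of ten the difference in free energy lies within 1.3 kcal/mol of that; the ranking is kept in 418 of 447 ranked pairs; one reaction energy alone shifts by 17.1 kcal/mol in the median, at least double the 0.7 kcal/mol of a difference; whether the harmonic treatment is right in itself, these counts do not say. In this pair the difference is the same to the tenth at both settings, within the rule's 1.3 kcal/mol; the acetyl member stays the lower member, in electronic energy and in free energy.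

How often such an estimate holds was counted on some computed cases of the class; for further cases it may hold less often.

On the same geometries the more reliable ωB97M-V/def2-TZVP gives electronic reaction energies of -67.2 kcal/mol for the acetyl member and -65.0 kcal/mol for the methoxycarbonyl member.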